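`C[SiH2:4][CH2:5][C@@H:7](c1ccc(C#N)cc1)[F:6]>>C[SiH2:4][F:6].N#Cc1ccc([CH:7]=[CH2:5])cc1`

`C[SiH2:4][CH2:5][C@@H:7](c1cccc(F)c1)[F:6]>>C[SiH2:4][F:6].Fc1cccc([CH:7]=[CH2:5])c1`

Read from left to right, both reactions drawn here are of one class: each is a four-centre beta-elimination of a 2-substituted ethylsilane.

The 4-cyanophenyl member and the 3-fluorophenyl member share one reacting frame. Each reactant is an ethylsilane in which Si4, carrying a methyl group and two hydrogens, is joined to the methylene carbon C5. C5 is joined in turn to C7, a stereocentre bearing F6, one hydrogen and a substituted phenyl ring. In both reactions Si4-F6 forms, Si4-C5 breaks, C7-F6 breaks, and C5-C7 rises to a double bond. F6 thereby passes from carbon to silicon. The one group that is changed is the aryl group on C7, which is itself a reacting atom. In the 4-cyanophenyl member this ring bears a cyano group para to C7; in the 3-fluorophenyl member it bears a ring fluorine meta to C7. Each of these ring substituents stands away from the four reacting atoms, and the ring fluorine carries no label. Both reactions give the same fluorosilane, in which Si4 keeps its methyl group and two hydrogens and holds F6. The second product is a styrene whose vinyl group is made of C7 and C5: the cyano-substituted one from the 4-cyanophenyl member, the fluoro-substituted one from the 3-fluorophenyl member.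

Gaps of 1.0 kcal/mol or less are left uncalled; the zero of both barriers is the reactant at its lowest located minimum; the geometries come from B3LYP-D3(BJ)/def2-SVP for both levels; the barriers are given in electronic energy, in the gas phase.

The 4-cyanophenyl member comes to a barrier of 33.9 kcal/mol at B3LYP/def2-SVP, the 3-fluorophenyl member to one of 31.0 kcal/mol; the 3-fluorophenyl member's is the lower by 2.9 kcal/mol.

At B3LYP-D3(BJ)/def2-SVP, the 4-cyanophenyl member has a barrier of 35.4 kcal/mol and the 3-fluorophenyl member one of 32.9 kcal/mol; the gap is 2.5 kcal/mol, and the lower barrier is the 3-fluorophenyl member's.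

The change from B3LYP/def2-SVP to B3LYP-D3(BJ)/def2-SVP moves the 4-cyanophenyl member's barrier by +1.5 kcal/mol and the 3-fluorophenyl member's by +1.9 kcal/mol; the gap between the two, counted as the 3-fluorophenyl member's barrier less the 4-cyanophenyl member's, changes from -2.9 kcal/mol to -2.5 kcal/mol, by 0.4 kcal/mol.

With 187 pairs of 146 reactions of this class counted, a single barrier moves by a median of 0.4 kcal/mol, the gap of a pair by a median of 0.4 kcal/mol, signs left aside; eight of ten gaps stay within 0.8 kcal/mol; the order that is called at B3LYP/def2-SVP, in 149 pairs, stands at B3LYP-D3(BJ)/def2-SVP in 143, is turned round in 1 and is too close to call in 5; this pair is one of those counted.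

When a further pair of the class is taken up, what the gap is at B3LYP/def2-SVP serves as the estimate at B3LYP-D3(BJ)/def2-SVP, and eight of ten stay within 0.8 kcal/mol of that; a single barrier moves no further here than a gap: 0.4 kcal/mol in the median against 0.4 kcal/mol; the 0.8 kcal/mol comes from the spread of the gaps' moves and says nothing of the error of either level.

Here the gap moves by 0.4 kcal/mol, which is within the allowance of 0.8 kcal/mol; the order of the two holds, with the 3-fluorophenyl member the lower at B3LYP/def2-SVP as at B3LYP-D3(BJ)/def2-SVP.

How often such an estimate holds was counted on some computed cases of the class; for further cases it may hold less often.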